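Study note, one step. Reaction as drawn: `C[C:8](=[CH2:1])[NH2:3].C/[N:6]=[CH:5]/N>>[H]/[N:3]=[C:8](\C)[CH2:1][CH:5](N)[NH:6]C`. In `[CH2:1]=[C:8](C)[NH2:3]`, C8 carries a methyl group and the amino nitrogen N3, and C1 next to it is a methylene end. In `C/[N:6]=[CH:5]/N`, C5 carries an amino group and N6 carries a methyl group. Two bonds form, C5-C1 and N6-H3, and one breaks, N3-H3. C8-C1 drops to a single bond, C8-N3 rises to a double bond, and C5-N6 drops to a single bond. H3 moves from N3 to N6. The reacting atoms form a ring of six atoms at the transition state.

From the structures one would expect C1 to be the nucleophilic carbon, with N3 raising its electron density. The forecaster reasoned that C5 would be a weak electrophile because its own amino group would donate into it. It judged that C1 would be only moderately nucleophilic with a single amino group. It reasoned that the C5-C1 bond would set the barrier and that the relay of H3 through the ring would not add much. As to timing, the forecaster expected C5-C1 to form ahead of the hydrogen shift. It reasoned that charge on N6 would then pull H3 across. Within that shift it expected N3-H3 to change earlier than N6-H3. The forecaster concluded that the path would run in two stages through one transition state. It expected that transition state to be central.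

Now along the path. Conventions for what comes next: unless something else is named, an energy here is an electronic energy at B3LYP-D3(BJ)/def2-SVP in the gas phase, and a barrier is counted from the complex of the two partners. Also, the bond orders are of Wiberg's kind, in the IAO basis.

Where does the transition state lie? The transition state comes at 40% of the stretch of the path in which the bonds change. The blind forecast that the transition state would be central holds: judged by how far the bond changes have come, the transition state is central. Look at C5-C1, N6-H3 and N3-H3 there: 40% into the stretch of the path in which the bonds change, the electronic energy at B3LYP-D3(BJ)/def2-SVP in the gas phase stands at 30.4 kcal/mol above the complex of the two partners; C5-C1 is 2.33 Å long (bond order 0.31), N6-H3 is 1.14 Å long (0.61), N3-H3 is 1.50 Å long (0.29).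

On height, the climb comes out as a barrier in electronic energy above the complex of the two partners at B3LYP-D3(BJ)/def2-SVP in the gas phase that comes to 30.4 kcal/mol. Beside it stands a barrier in electronic energy above the complex of the two partners at ωB97M-V/def2-TZVP//B3LYP-D3(BJ)/def2-SVP in the gas phase that comes to 33.3 kcal/mol. The blind forecast of 18.0 kcal/mol for the barrier in electronic energy above the complex of the two partners at B3LYP-D3(BJ)/def2-SVP in the gas phase was 12.4 kcal/mol too low.

Do the bonds change together or one after the other? Along the path N3-H3 changes before C5-C1, and along the path C5-C1 lags behind N6-H3. Per bond: N3-H3 is half changed at 33% of the stretch of the path in which the bonds change; N6-H3 is half changed at 33% of that stretch; C5-C1 is half changed at 56% of that stretch. The blind forecast that C5-C1 would form ahead of the hydrogen shift does not hold. For the two bonds to H3, the blind forecast that N3-H3 would change before N6-H3 along the path does not hold: along the path N3-H3 and N6-H3 change together. The forecast that the path would run in two stages does not hold: along the path the bonds change in one stage.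

Then look at C5-C1 and N3-H3 once more: 98% into the stretch of the path in which the bonds change, the electronic energy at B3LYP-D3(BJ)/def2-SVP in the gas phase stands at 13.4 kcal/mol above the complex of the two partners; C5-C1 is 1.73 Å long (bond order 0.83), N6-H3 is 1.02 Å long (0.84), N3-H3 is 1.95 Å long (0.07). At 98% of that stretch the path is not yet at its end: the energy there lies 8.3 kcal/mol above the minimum at the product end of the path. The calculation gives a 5.1 kcal/mol reaction energy in electronic energy between the minima at the two ends of the path at B3LYP-D3(BJ)/def2-SVP in the gas phase.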